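`C[O:3][CH:9](C)[N:1](C)[C:2]#N`

Take the bonds that have to be made and broken, O3-C2, N1-C2 and C9-O3, and read them off the reaction as drawn: `C[O:3][CH:9](C)[N:1](C)[C:2]#N>>C/[N:1]=[CH:9]\C.C[O:3][C:2]#N`. Steps of two public data sets, computed anew, with the same pattern of forming, breaking and order-changing bonds between the same elements make up its class.

What are you looking at on the left? You have one open-chain molecule, `C[O:3][CH:9](C)[N:1](C)[C:2]#N`. Start at C9, a carbon with four different neighbours: a hydrogen, a methyl group, the oxygen O3 and the nitrogen N1. O3 joins C9 to a methyl group of its own, which makes it the oxygen of a methoxy group. N1 bears three groups: C9, a methyl group and the cyano carbon C2. C2 carries a triple bond to a nitrogen that has no label. You can see that O3 and N1 share the carbon C9, while C2 stands on N1 alone.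

Now, which bonds change? N1-C2 breaks, and the cyano group parts from its nitrogen. C9-O3 breaks, and the methoxy oxygen parts from its carbon. Where do those two groups go? They meet: O3-C2 forms. C9-N1 rises to a double bond. The methyl groups, the hydrogen on C9 and the triple bond of the cyano group stay as drawn, and no hydrogen changes its place.

How are the reacting atoms joined at the saddle point? There O3, C2, N1 and C9 form a ring of four atoms.

What comes out? You get two molecules from one. The imine `C/[CH:9]=[N:1]\C` is new by its double bond between N1 and C9, and methyl cyanate, `C[O:3][C:2]#N`, is new by the bond that puts O3 on the cyano carbon.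

Gas phase, electronic energies, barriers from the minimum at the reactant end of the path; the geometries come from B3LYP-D3(BJ)/def2-SVP. This step's barrier reads 73.8 kcal/mol at M06-2X/def2-TZVP and 70.0 kcal/mol at ωB97M-V/def2-TZVP, a move by -3.8 kcal/mol. In its class, 143 steps computed alike, the same change comes to -3.2 kcal/mol in the median and to between -3.8 kcal/mol and -2.0 kcal/mol in eight of ten: this step lies at the lower edge of that span. In eight of ten or more of these steps the class's median, added to the barrier at M06-2X/def2-TZVP, gave the barrier at ωB97M-V/def2-TZVP to within 1.2 kcal/mol: on a next step of the class computed alike allow for that much. For this step the sum is 70.6 kcal/mol and the barrier at ωB97M-V/def2-TZVP 70.0 kcal/mol: 0.6 kcal/mol apart, within the allowance; taken as it is, the barrier at M06-2X/def2-TZVP misses that at ωB97M-V/def2-TZVP by 3.8 kcal/mol; this step is itself among the 143 steps counted.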